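Two bonds have to be made in `CS(=O)(=O)[N:5]=[N+:6]=[N-:2].CCOC(=O)[C:7]#[CH:3]>>CCOC(=O)[c:7]1[n:5](S(C)(=O)=O)[n:6][n:2][cH:3]1`: N5-C7 and N2-C3. The triple bond between C7 and C3 ends up inside a ring, and so does the chain N5, N6, N2 of the azide. The methylsulfonyl group stays on N5 and the ester group stays on C7, so the two substituted ring atoms end up bonded to each other, while C3 keeps its hydrogen. The ring of the drawn product has five atoms. As drawn, from left to right, this step is a 1,3-dipolar cycloaddition of an azide to an alkyne.

Before I commit two reagents to a step like this, I want one number: how high is the barrier? That word needs pinning down, though, and the drawing alone gives no energy. From where is the climb counted: from the two molecules apart, or from the pair once they have formed a complex? And how far does the number move when the same structures go through other methods for the energy?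

Some ground rules for the count: energies are given in electronic energy at ωB97M-V/def2-TZVP//B3LYP-D3(BJ)/def2-SVP in the gas phase and a barrier is counted from the separated molecules, unless something else is named. For this pair of reagents the calculation finds a barrier of 16.7 kcal/mol in electronic energy above the separated molecules at ωB97M-V/def2-TZVP//B3LYP-D3(BJ)/def2-SVP in the gas phase.

Now move the zero. The two partners form a complex, and that complex is the minimum at the reactant end of the path, a starting point of its own. From there, the same saddle point carries a barrier of 24.6 kcal/mol in electronic energy above the complex of the two partners at ωB97M-V/def2-TZVP//B3LYP-D3(BJ)/def2-SVP in the gas phase. The saddle point stays where it was; only the place where the ruler starts has changed. The gap between the two zeros can also be read at the level used for the optimisation. Counted from the complex of the two partners the barrier in electronic energy at B3LYP-D3(BJ)/def2-SVP in the gas phase is 11.5 kcal/mol higher than counted from the separated molecules. The depth of the complex is no sharp number here: in a double-zeta basis close partners borrow each other's basis functions, and that lowers both the complex and the transition state by a few kcal/mol against the separated molecules.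

Next comes the method used for the energy, with the structures left alone. Side by side, the barrier in electronic energy above the separated molecules in the gas phase, always with the saddle point and the minima on both sides as optimised at B3LYP-D3(BJ)/def2-SVP, comes to 8.5 kcal/mol at B3LYP-D3(BJ)/def2-SVP, 17.0 kcal/mol at B3LYP/6-31G(d), 8.9 kcal/mol at PBE0-D3(BJ)/def2-SVP, 13.9 kcal/mol at ωB97X-D/def2-SVP and 16.7 kcal/mol at ωB97M-V/def2-TZVP. Taking the entries in turn, going from B3LYP-D3(BJ)/def2-SVP to B3LYP/6-31G(d)//B3LYP-D3(BJ)/def2-SVP, in electronic energy in the gas phase, raises the barrier, counted from the separated molecules, by 8.5 kcal/mol. Next, going from B3LYP-D3(BJ)/def2-SVP to ωB97X-D/def2-SVP//B3LYP-D3(BJ)/def2-SVP, in electronic energy in the gas phase, raises the barrier, counted from the separated molecules, by 5.4 kcal/mol. Then, going from B3LYP-D3(BJ)/def2-SVP to PBE0-D3(BJ)/def2-SVP//B3LYP-D3(BJ)/def2-SVP, in electronic energy in the gas phase, moves the barrier, counted from the separated molecules, by 0.4 kcal/mol: the two values count as about the same.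

Where does the step lead once the ring is closed? The path shows a -59.5 kcal/mol reaction energy in electronic energy between the minima at the two ends of the path at B3LYP-D3(BJ)/def2-SVP in the gas phase. The step also has a -59.5 kcal/mol reaction energy in electronic energy between the minima at the two ends of the path at ωB97M-V/def2-TZVP//B3LYP-D3(BJ)/def2-SVP in the gas phase.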